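Which bonds have to be made and broken in `Cc1ccc(/[CH:4]=[CH:8]\[CH2:2][B:3](C)C)cc1>>Cc1ccc([C@@H:4]([B:3](C)C)[CH:8]=[CH2:2])cc1`?

One bond has to be made, B3-C4, and one has to be broken, B3-C2. As drawn, from left to right, this step is a 1,3-borotropic shift of an allylboron compound.

Start with the reactant and read along its chain. B3 is a boron atom carrying three carbon substituents: two methyl groups and the methylene carbon C2. It bears no formal charge, and neither does any other atom in the drawing. C2 carries two hydrogens and is joined to C8. C8 carries one hydrogen and is joined to C4 by a double bond. C4 carries one hydrogen and a benzene ring, and that ring has a methyl group para to C4. As drawn, the ring on C4 and the methylene carbon C2 stand on the same side of the C4-C8 double bond. So the three reacting carbons form a chain, with boron at the C2 end and the aryl ring at the C4 end.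

Two further bonds change their order in the same step. C8-C4 drops to a single bond. C2-C8 rises to a double bond. Every hydrogen remains on its carbon, and the two methyl groups remain on B3.

What is new in the product is this: C2 is now the terminal methylene of a vinyl group, double-bonded to C8, and C4 now bears boron, the aryl ring, the vinyl group and its hydrogen. Those are four different substituents, so C4 is a stereocentre, drawn with one definite configuration.

Counted from the reactant at its lowest located minimum; in this class one molecule passes through the saddle point; all at B3LYP-D3(BJ)/def2-SVP, geometries and harmonic frequencies too, as an ideal gas at 298.15 K and 1 atm. From electronic to Gibbs free energy a barrier adds three changes: zero-point energy, thermal enthalpy, and entropy times minus the temperature. This reaction's barrier: 16.8 kcal/mol in electronic energy, 20.4 kcal/mol in free energy; the correction is +3.6 kcal/mol. The entropy term alone comes to +3.5 kcal/mol: a single molecule keeps its translation and nearly all its rotation on the way to the saddle point. Four in five of 131 counted reactions of the class show a correction from +1.4 kcal/mol to +4.1 kcal/mol, median +2.8 kcal/mol; here it lies inside that range. What to try on a further reaction of the class: add 2.8 kcal/mol, allow a margin of 1.4 kcal/mol; at least four cases in five stayed inside that. This reaction's own sum, 19.6 kcal/mol, misses the computed 20.4 kcal/mol by 0.8 kcal/mol: inside the margin.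

How often such an estimate holds was counted on some computed cases of the class; for further cases it may hold less often.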